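`[CH:5]#[N+:8][CH2-:6].C[Si](C)(C)CC[C:2]#[CH:7]`

The bonds to make are C5-C2 and C6-C7, and the drawn step has none to break: `[CH:5]#[N+:8][CH2-:6].C[Si](C)(C)CC[C:2]#[CH:7]>>C[Si](C)(C)CC[C:2]1=[CH:7][CH2:6][N:8]=[CH:5]1`. As drawn, from left to right, this step is a 1,3-dipolar cycloaddition of a nitrile ylide to an alkyne. The ylide `[CH:5]#[N+:8][CH2-:6]` is a chain of three heavy atoms: C5 carries one hydrogen and a triple bond to N8, N8 carries the formal positive charge, and C6 is a methylene end with the formal negative charge. The alkyne `[CH:7]#[C:2]CC[Si](C)(C)C` is terminal: C7 carries one hydrogen, and C2 carries a two-carbon chain that ends in a trimethylsilyl group. C5 bonds to C2, the alkyne carbon with the chain, and C6 bonds to C7, the alkyne carbon with the hydrogen. C2-C7 drops to a double bond. The carbon-nitrogen triple bond at C5 is drawn as a double bond in the product, and both formal charges are gone. The product `C[Si](C)(C)CC[C:2]1=[CH:7][CH2:6][N:8]=[CH:5]1` has a new five-membered ring; in it C2 bears the chain, C7 and C5 each bear one hydrogen, and C6 is a methylene group. In this class two molecules meet at the saddle point; level, geometries and harmonic frequencies: B3LYP-D3(BJ)/def2-SVP, gas phase; both barriers count from the separated molecules. Vibrations keep half a quantum each even at absolute zero: the zero-point energy; its change on the way to the saddle point goes into the barrier. A correction of +1.0 kcal/mol leads from this step's barrier of 7.4 kcal/mol in electronic energy to 8.4 kcal/mol with zero-point energy. In the 167 steps counted for this class the median correction is +0.9 kcal/mol, four in five from +0.5 kcal/mol to +1.2 kcal/mol; this step's correction lies inside that range. To estimate a further step of this class, add 0.9 kcal/mol to its electronic barrier and expect to be within 0.4 kcal/mol, as for at least four in five counted steps. 7.4 kcal/mol plus 0.9 kcal/mol makes 8.3 kcal/mol; computed: 8.4 kcal/mol; the gap, 0.1 kcal/mol, lies inside the margin.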